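`CC1([CH2:9][CH2:3][NH2:4])CO1`

What does this step do to the molecule, and what barrier does it have in two kinds of calculation?

Let us start with the drawing, where an amino group sits on C3 and the substituted ring carbon of an epoxide sits next to C9: `CC1([CH2:9][CH2:3][NH2:4])CO1>>[NH2+:4]=[CH-:3].CC1([CH3:9])CO1`. The steps of one class all share one pattern of changing bonds between the same elements; in this step a carbon-hydrogen bond forms, a carbon-carbon bond breaks, a carbon-hydrogen bond breaks and a carbon-nitrogen single bond becomes a double bond; the members are steps that start from one molecule, taken from two public data sets and computed anew. Membership goes by the changing bonds and by which of them share an atom, not by what else the molecule bears; the largest member has 10 non-hydrogen atoms.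

The reactant is a single molecule, an epoxide whose three-membered ring holds two carbons and one oxygen. One ring carbon is a methylene; the other bears a methyl group and a two-carbon chain ending in the amino group. C9 is the chain carbon attached to the ring and has two hydrogens. Its neighbour C3 carries two hydrogens, H3 among them, and N4, which has two hydrogens of its own.

In this step C9-C3 breaks, cutting the chain between its two carbons. C3-H3 breaks and C9-H3 forms, carrying H3 across to C9. C3-N4 rises to a double bond.

Two molecules come out. One is a small fragment of C3 and N4 alone: C3 now bears one hydrogen and a formal negative charge, and N4 bears two hydrogens and a formal positive charge. In the other, C9 is a new methyl group, and the ring carbon now bears two methyl groups.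

Both barriers are electronic energies in the gas phase, counted from the minimum at the reactant end of the path, on geometries from B3LYP-D3(BJ)/def2-SVP. Between B3LYP-D3(BJ)/def2-SVP and ωB97M-V/def2-TZVP this step's barrier moves by +7.0 kcal/mol: from 72.3 kcal/mol to 79.3 kcal/mol. Over 94 steps of the class, computed alike, that change has a median of +5.3 kcal/mol; its middle eight tenths run from +0.8 kcal/mol to +9.3 kcal/mol: this step lies inside that span. The barrier at B3LYP-D3(BJ)/def2-SVP with the class's median added came within 4.5 kcal/mol of the barrier at ωB97M-V/def2-TZVP in eight of ten or more of these steps: allow for as much on a next step of the class. Taken as it is, this step's barrier at B3LYP-D3(BJ)/def2-SVP misses the one at ωB97M-V/def2-TZVP by 7.0 kcal/mol; once the median is added the distance is 1.7 kcal/mol (the sum: 77.6 kcal/mol): within the allowance. This step is one of the 94 steps counted.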